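What happens, bond by bond, when this bridged compound gives off dinitrogen, and how high is the barrier?

Let us take it slowly, starting at the reactant end of the path, with the molecule as drawn. Here is the step, with labels on the reacting atoms: `C[C@@:6]12[C@H](C=O)[C@@H](C(F)(F)F)[C@@H:9]([CH:4]=[N:3]1)[N:5]=[N:2]2>>C[C:6]1=[N:3][CH:4]=[CH:9][C@H](C(F)(F)F)[C@H]1C=O.[N:5]#[N:2]`.

The step drawn here, read from left to right, is a retro-Diels-Alder loss of dinitrogen from the bicyclic adduct of an azine and an alkene.

Read the left side. C6 and C9 are the two bridgeheads. C6 carries a methyl group and is bonded to N3, to N2 and to a ring carbon bearing an aldehyde group. C9 carries a hydrogen and is bonded to C4, to N5 and to a ring carbon bearing a trifluoromethyl group. Three bridges run between C6 and C9: N3 and C4, linked by a double bond; N2 and N5, linked by a double bond; and the two substituted carbons, linked by a single bond.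

Now read the right side. N2 and N5 stand as a molecule of their own, so C6-N2 breaks and N5-C9 breaks. N2-N5 rises to a triple bond. In the ring that remains, C6-N3 rises to a double bond, C9-C4 rises to a double bond, and C4-N3 drops to a single bond. The two substituted carbons keep their groups and stay linked to each other.

That leaves three things open. Where on the path does the transition state lie? How high is the barrier? And do C6-N2 and N5-C9 change together, or one after the other?

We need two conventions for the answers. Barriers are counted from the minimum at the reactant end of the path; unless something else is named they are given in electronic energy, in the gas phase, at B3LYP-D3(BJ)/def2-SVP. Also, by bond order is meant the Wiberg bond order in the IAO basis, by charge the IAO charge.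

Take the position of the transition state to begin with. The transition state comes at 26% of the stretch of the path in which the bonds change, and judged by how far the bond changes have come, the transition state is early.

The two links to watch now are those that tie the nitrogen bridge to the bridgeheads. In the calculation, at 26% of the stretch of the path in which the bonds change the electronic energy at B3LYP-D3(BJ)/def2-SVP in the gas phase is 6.6 kcal/mol above the minimum at the reactant end of the path, with C6-N2 at 1.81 Å (bond order 0.57), N5-C9 at 1.83 Å (0.58).

How high, then, is the barrier? The climb comes out as a barrier of 6.6 kcal/mol in electronic energy above the minimum at the reactant end of the path at B3LYP-D3(BJ)/def2-SVP in the gas phase. Right beside it stands a barrier of 9.9 kcal/mol in electronic energy above the minimum at the reactant end of the path at ωB97M-V/def2-TZVP//B3LYP-D3(BJ)/def2-SVP in the gas phase.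

The remaining question concerns the order of the two breaking bonds. Along the path N5-C9 and C6-N2 change together. Each bond can also be placed on the stretch by itself. C6-N2 reaches half of its change at 34% of the stretch of the path in which the bonds change, and N5-C9 reaches half of its change at 33% of that stretch.

One more place on the path deserves a look, with the same two links in view, at the close of the stretch in which they change. At 99% of the stretch of the path in which the bonds change the electronic energy at B3LYP-D3(BJ)/def2-SVP in the gas phase is 21.9 kcal/mol below the minimum at the reactant end of the path, with C6-N2 at 2.49 Å (bond order 0.05), N5-C9 at 2.53 Å (0.05).

At 99% of that stretch the path is not yet at its end: the energy there lies 13.1 kcal/mol above the minimum at the product end of the path. The step has a reaction energy in electronic energy between the minima at the two ends of the path at B3LYP-D3(BJ)/def2-SVP in the gas phase that comes to -35.0 kcal/mol.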